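`C/[N+:1]([O-:6])=[CH:3]/c1ccccc1F.C[C:2]#[C:9]C(F)(F)F`

Five atoms make up the ring in which the bonds change: C3, N1 and O6 from one partner, C2 and C9 from the other. The reaction as drawn is `C/[N+:1]([O-:6])=[CH:3]/c1ccccc1F.C[C:2]#[C:9]C(F)(F)F>>C[N:1]1[O:6][C:9](C(F)(F)F)=[C:2](C)[C@H:3]1c1ccccc1F`.

As drawn, from left to right, this step is a 1,3-dipolar cycloaddition of a nitrone to an alkyne.

In `C/[N+:1]([O-:6])=[CH:3]/c1ccccc1F`, N1 carries a methyl group and a formal positive charge, and O6 carries a formal negative charge. C3 is doubly bonded to N1 and bears a hydrogen and the fluorophenyl ring. In `C[C:2]#[C:9]C(F)(F)F`, C2 and C9 are triply bonded; C2 bears a methyl group, and C9 bears the trifluoromethyl group.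

C3 and O6 both sit on N1, and C2 and C9 sit next to each other, so joining C3 to C2 and O6 to C9 closes the ring. Two bonds form: C3-C2 and O6-C9. The drawing also fixes which end of the alkyne goes where: the methyl-bearing C2 meets C3, and C9, with its trifluoromethyl group, meets O6.

In `C[C:2]1=[C:9](C(F)(F)F)[O:6][N:1](C)[C@@H:3]1c1ccccc1F`, C3-N1 drops to a single bond, and C2-C9 is drawn double. N1 keeps its methyl group and its bonds to C3 and O6. C3 now bears four different groups: the hydrogen, the fluorophenyl ring, N1 and C2.

Two conventions come in here. The level is B3LYP-D3(BJ)/def2-SVP in the gas phase, the energies are given in electronic energy and a barrier is counted from the complex of the two partners, unless something else is named. By bond order is meant the Wiberg bond order in the IAO basis, by charge the IAO charge. The path runs in one stage.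

How far apart are C3 and C2, and O6 and C9, on the climb? 25% of the way along the stretch of the path in which the bonds change, the electronic energy at B3LYP-D3(BJ)/def2-SVP in the gas phase lies 14.2 kcal/mol above the complex of the two partners; C3-C2 measures 2.49 Å (bond order 0.12), O6-C9 measures 2.22 Å (0.16).

Where does the transition state lie? The transition state is reached at 46% of the stretch of the path in which the bonds change.

How high does it stand? The calculation gives a barrier of 18.0 kcal/mol above the complex of the two partners, in electronic energy at B3LYP-D3(BJ)/def2-SVP in the gas phase. Beside it stands a barrier of 19.3 kcal/mol above the complex of the two partners, in electronic energy at ωB97M-V/def2-TZVP//B3LYP-D3(BJ)/def2-SVP in the gas phase.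

How far have the forming bonds C3-C2 and O6-C9 come at that transition state? The two forming bonds have made 34% of their change in bond order at the transition state, on average: by that measure (under 40% early, over 60% late) it is early; where it lies on the way, in per cent of the stretch, is another measure.

What do the pairs C3 and C2, and O6 and C9, look like beyond the transition state? 50% of the way along the stretch of the path in which the bonds change, the electronic energy at B3LYP-D3(BJ)/def2-SVP in the gas phase lies 17.8 kcal/mol above the complex of the two partners; C3-C2 measures 2.18 Å (bond order 0.37), O6-C9 measures 1.98 Å (0.40).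

The point at 50% of that stretch is not the path's end: its energy stands 52.3 kcal/mol above the minimum at the product end of the path. The step as a whole carries a -34.5 kcal/mol reaction energy between the minima at the two ends of the path, in electronic energy at B3LYP-D3(BJ)/def2-SVP in the gas phase.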